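At the sight of `[H]/[N:7]=[CH:1]\C.C=[CH:6][C:8](C)(C)[NH2:5]>>C[C:8](C)=[NH:5].C=[CH:6][CH:1](C)[NH2:7]` the forecaster thought of one group transfer through a ring of six atoms. Partner A is `C=[CH:6][C:8](C)(C)[NH2:5]`, which bears H5, N5, C6 and C8, and partner B is `[H]/[N:7]=[CH:1]\C`, which bears C1 and N7. As drawn, C6 must leave C8 and bond to C1, while H5 must pass from N5 to N7. C8-N5 rises to a double bond, and C1-N7 drops to a single bond. The double bond between C6 and its methylene end stays in place.

What should such a step cost? The forecaster reasoned that a carbon-carbon sigma bond would have to break with no polar assistance and no catalyst. It reasoned that the hydrogen would have to move between two nitrogens in the same motion. Both demands should weigh on the barrier. The forecaster argued that the vinyl group containing C6 would ease the transfer compared with a bare alkyl group.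

Where on the path should the transition state lie? The forecaster expected a mildly downhill reaction. That should keep the transition state near the middle of the path. The forecaster inferred that C8-C6 and C6-C1 would be nearly equal and both well stretched. It pictured C6 as roughly symmetric between its old and new partners.

Now to the optimised structures, and to the two carbon-carbon contacts. In the calculation the bond that breaks begins with a C8-C6 distance of 1.53 Å at the reactant end of the path and reaches a C8-C6 distance of 2.05 Å at the transition state. The forecast of 2.15 Å for C8-C6 is 0.10 Å longer than the calculated value and counts as a hit. For the bond that forms, the path offers a C6-C1 distance of 1.52 Å at the product end of the path and a C6-C1 distance of 1.87 Å at the transition state. The forecast of 2.15 Å for C6-C1 is 0.28 Å longer than the calculated value.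

What of the hydrogen on its way between the nitrogens? The saddle point holds it with an N5-H5 distance of 1.14 Å and an H5-N7 distance of 1.45 Å. Along the path N5-H5 and H5-N7 change together, and the path has a single stage.

How far has each bond come? Charges are IAO charges and bond orders are Wiberg bond orders in the IAO basis, at B3LYP-D3(BJ)/def2-SVP. The two carbon-carbon bonds show a bond order of 0.58 for C6-C1 at the transition state and a bond order of 0.45 for C8-C6. C6-C1 stands at 58% of its change in bond order, and C8-C6 stands at 54% of its change in bond order. The two bonds to the moving hydrogen show a bond order of 0.61 for N5-H5 and a bond order of 0.30 for H5-N7. N5-H5 stands at 32% of its change in bond order, and H5-N7 stands at 31% of its change in bond order. C6-C1 is further along than H5-N7 at the transition state, and at the transition state, C8-C6 is further along than N5-H5. The two carbon-nitrogen bonds stand at a bond order of 1.35 for C8-N5 at the transition state and a bond order of 1.38 for C1-N7. On average the four forming and breaking bonds stand at 44% of their change in bond order. As for the place of the saddle point on the path, the blind forecast that the transition state would be central holds: this is a central transition state.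

Which way does charge travel between the partners? Partner A has given up 0.15 e of charge at the transition state, and partner B has taken up 0.15 e of charge at the transition state. The nitrogen that gives up the hydrogen shows N5 with a charge of -0.57 e at the reactant end of the path and N5 with a charge of -0.45 e at the transition state. The nitrogen that receives it shows N7 with a charge of -0.41 e at the reactant end of the path and N7 with a charge of -0.53 e at the transition state.

Which pairing of orbitals lies closer? The occupied levels are the HOMO of partner A at -6.5 eV at B3LYP-D3(BJ)/def2-SVP and the HOMO of partner B at -7.1 eV at B3LYP-D3(BJ)/def2-SVP. The gap from the HOMO of partner B to the LUMO of partner A at B3LYP-D3(BJ)/def2-SVP, 7.4 eV, is larger than the gap from the HOMO of partner A to the LUMO of partner B at B3LYP-D3(BJ)/def2-SVP, 6.5 eV.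

What remains is the energy. Unless something else is named, an energy here is an electronic energy at ωB97M-V/def2-TZVP on geometries from B3LYP-D3(BJ)/def2-SVP in the gas phase, and a barrier is counted from the complex of the two partners. What does it take to bend each partner into its saddle-point shape? The electronic distortion energy of partner A at B3LYP-D3(BJ)/def2-SVP in the gas phase, 61.5 kcal/mol, is larger than that of partner B, 19.5 kcal/mol. Against that cost stands an electronic interaction energy of -29.1 kcal/mol between the two distorted partners at the transition state at B3LYP-D3(BJ)/def2-SVP in the gas phase. The 61.5 kcal/mol of electronic energy to distort partner A, the 19.5 kcal/mol of electronic energy to distort partner B and the electronic interaction energy of -29.1 kcal/mol between them add up to the barrier of 51.9 kcal/mol in electronic energy above the separated molecules at B3LYP-D3(BJ)/def2-SVP in the gas phase. For the step as a whole the calculation yields a -2.9 kcal/mol reaction energy in electronic energy between the minima at the two ends of the path at ωB97M-V/def2-TZVP//B3LYP-D3(BJ)/def2-SVP in the gas phase. Last comes the height of the step itself, where the computed result is a 69.9 kcal/mol barrier in electronic energy above the complex of the two partners at ωB97M-V/def2-TZVP//B3LYP-D3(BJ)/def2-SVP in the gas phase. The blind forecast of 36.0 kcal/mol for the barrier in electronic energy above the complex of the two partners at ωB97M-V/def2-TZVP//B3LYP-D3(BJ)/def2-SVP in the gas phase lies 33.9 kcal/mol under the calculated value.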